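How high is the barrier for this amide to turn, and where does the end lie against the start? The answer begins at the drawing, `Nc1cccc[c:7]1[NH:1][C:5](=[O:3])[c:8]1[cH:2]n(-c2ccc(O)cc2)n[n:4]1`. The geometries and energies rest on the neural network potential OrbMol v2. Atom N1 carries H1, the carbonyl carbon C5 and C7 of a benzene ring, and that ring bears an amino group on the carbon beside C7. Atom C5 holds O3 and is bonded to C8, a member of a five-membered triazole ring. Within that ring C8 is bonded to C2 and to N4, and a ring nitrogen beyond C2 carries a hydroxyphenyl group. The step is a turn about the carbon-nitrogen bond in an N-aryl amide. At one end of that bond stand O3 and the triazole ring; at the other stand H1 and the benzene ring with its amino group. Atom O3 serves as the marker against which the groups on N1 are read.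

The drawing leaves several things open. Which group on N1 faces O3 at each end of the motion? Does N1 keep its bonds in one plane on the way up? Does the bond C5-N1 itself stretch? What becomes of the contact between H1 and N4? Does the benzene ring stay still, and does the triazole ring stay in line with the carbonyl?

Take the ends first. In the form it leaves C7 stands on the side of O3, and in the form it reaches H1 does. The dihedral angle O3-C5-N1-H1 passes from about 175° in the form it leaves to 72° at the saddle point and to about 0° in the form it reaches. The dihedral angle O3-C5-N1-C7 goes from about 5° in the form it leaves to -56° at the saddle and to about -155° in the form it reaches. At the transition state both groups on N1 lean toward O3, one on each face of the carbonyl plane. In the form it leaves C5-N1 is 1.36 Å, at the saddle point 1.43 Å, in the form it reaches 1.37 Å. The total of the bond angles around N1 reads about 335° in the transition structure, against 360° in the form it leaves and 355° in the form it reaches.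

Now the neighbours. The contact H1···N4 is 2.3 Å in the form it leaves, 3.5 Å in the transition state and 3.9 Å in the form it reaches. The group joined through C7-N1 turns as well. On the carbonyl side, the triazole ring gives its own readings. In the form it leaves C5-C8 is 1.48 Å, at the transition state 1.47 Å, in the form it reaches 1.48 Å. The tilt about C5-C8, counted from flat, is about 5° in the form it leaves, about 10° in the transition structure and about 20° in the form it reaches. OrbMol v2 aims to copy ωB97M-V/def2-TZVPD. That leaves the energies. The scale is gas-phase electronic energy, from the starting form. The path passes over a saddle point 18.3 kcal/mol above the start. The barrier belongs to one starting conformer. The end lies 4.4 kcal/mol above the start. The form at the end then faces a return barrier of 13.9 kcal/mol. One limit on this answer remains. Just one of the two paths over the top was computed.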